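`C/[N:8]=[CH:6]/[CH:7]=[CH:4]\[O:3][C:9](=O)C1CCCC1>>C[N:8](/[CH:6]=[CH:7]\[CH:4]=[O:3])[C:9](=O)C1CCCC1`

`C[Si](C)(C)C[C:9](=O)[O:3]/[CH:4]=[CH:7]\[CH:6]=[N:8]\C>>C[Si](C)(C)C[C:9](=O)[N:8](C)/[CH:6]=[CH:7]\[CH:4]=[O:3]`

Each of the two reactions drawn here, read from left to right, is a 1,5-shift of an acyl group from oxygen to nitrogen.

The two structures differ at one place, the group on C9: a cyclopentyl ring in the cyclopentyl member, a (trimethylsilyl)methyl group in the (trimethylsilyl)methyl member. Each reactant is an open chain with a methyl group on N8, N8 double-bonded to C6, C6 singly bonded to C7, C7 double-bonded to C4, and C4 singly bonded to O3. O3 bears the carbonyl carbon C9, so the molecule is an enol ester at one end and an imine at the other. In both reactions N8-C9 forms and O3-C9 breaks, and C9, with its carbonyl oxygen and its group, passes from O3 to N8. The changed group therefore stands directly on an atom that gains one bond and loses another. In the cyclopentyl member a carbon of the five-membered ring is bonded to C9; in the (trimethylsilyl)methyl member a methylene carbon is bonded to C9, and silicon, with its three methyl groups, is bonded to that methylene carbon. Along the chain, C6-C7 rises to a double bond and C4-O3 rises to a double bond; N8-C6 drops to a single bond and C7-C4 drops to a single bond. Each product is an amide at N8, which keeps its methyl group, and an aldehyde at C4.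

No lower barrier is named where the two lie within 1.0 kcal/mol; both kinds of energy rest on the geometries computed at B3LYP-D3(BJ)/def2-SVP, and the harmonic frequencies are computed there too; a barrier means, for both members, the height above the reactant at its lowest located minimum; every barrier below is computed at B3LYP-D3(BJ)/def2-SVP in the gas phase; the free energies are for 298.15 K, each molecule taken as an ideal gas at 1 atm.

In electronic energy the barrier is 11.8 kcal/mol for the cyclopentyl member and 13.7 kcal/mol for the (trimethylsilyl)methyl member: the cyclopentyl member has the lower one, by 1.9 kcal/mol.

The cyclopentyl member comes to a barrier of 14.4 kcal/mol in free energy, the (trimethylsilyl)methyl member to one of 15.9 kcal/mol; the gap is 1.5 kcal/mol, and the lower barrier is the cyclopentyl member's.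

Between electronic energy and free energy the two barriers move by +2.6 kcal/mol (the cyclopentyl member) and +2.2 kcal/mol (the (trimethylsilyl)methyl member); with its sign, as the (trimethylsilyl)methyl member's barrier less the cyclopentyl member's, the gap reads +1.9 kcal/mol and then +1.5 kcal/mol: a move of 0.4 kcal/mol.

For the 171 pairs counted in this class, which 150 reactions make up, by size, the median move is 2.2 kcal/mol for a barrier and 0.4 kcal/mol for a gap, and eight gaps of ten move by 1.0 kcal/mol or less; the order that is called in electronic energy, in 104 pairs, stands in free energy in 93, is turned round in none and is too close to call in 11; the count holds this pair too.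

For a further pair of this class, the gap in free energy is usually found within 1.0 kcal/mol of the gap in electronic energy; against a gap's 0.4 kcal/mol, a barrier's own median move is 2.2 kcal/mol: twice as much or more; these numbers leave aside how near the harmonic treatment comes to the truth.

Worked on this pair: a move of 0.4 kcal/mol, within the 1.0 kcal/mol that eight of ten keep; and the order stands: the lower barrier is the cyclopentyl member's in electronic energy and in free energy.

How often such an estimate holds was counted on some computed cases of the class; for further cases it may hold less often.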